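`COC(=O)[CH:7]=[N+:9]=[N-:4].FC(F)(F)[C:1]#[CH:2]>>COC(=O)[C@H:7]1[N:9]=[N:4][C:1](C(F)(F)F)=[CH:2]1`

`c1ccc([CH:7]=[N+:9]=[N-:4])cc1.FC(F)(F)[C:1]#[CH:2]>>FC(F)(F)[C:1]1=[CH:2][C@@H:7](c2ccccc2)[N:9]=[N:4]1`

One class holds both reactions shown: taken from left to right as drawn, either one is a 1,3-dipolar cycloaddition of a diazo compound to an alkyne.

One group changes between the two reactions: C7 carries a methoxycarbonyl group in the methoxycarbonyl member and a phenyl group in the phenyl member. Two molecules stand on the left-hand side of each reaction. One is the diazo compound, in which C7, holding its group and one hydrogen, is double-bonded to N9, and N9 is double-bonded to N4; N9 carries a formal positive charge and N4 a formal negative one. The other is the alkyne, the same in both members, with a trifluoromethyl group on C1, a hydrogen on C2 and a triple bond between those two carbons. One molecule stands on the right-hand side: a ring of five atoms running C7, N9, N4, C1, C2 and back to C7, with no formal charges. The right-hand side has two bonds that the left-hand side lacks: C7-C2 forms, and N4-C1 forms. C7-N9 drops to a single bond. C2-C1 is drawn triple on the left and double on the right. No connection between two atoms is gone. The changed group sits directly on C7, an atom whose bonds change, on each side: on the left on the carbon end of the diazo unit, on the right on the ring carbon between N9 and C2.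

Either member's reaction energy is a difference between the separate, relaxed molecules of the two sides: right-hand side less left-hand side; which member has the lower, that is the more negative, reaction energy is said only for differences above 1.0 kcal/mol; only the medium changes; the reaction energies stay electronic and at B3LYP-D3(BJ)/def2-SVP; structures are not part of the comparison: reactants and products are the gas-phase ones in both media.

For the reaction energy in the gas phase the calculation returns -49.0 kcal/mol for the methoxycarbonyl member and -53.0 kcal/mol for the phenyl member; the difference comes to 4.0 kcal/mol, and the lower value belongs to the phenyl member.

In a conductor-like polarizable continuum model of acetonitrile, -50.1 kcal/mol is computed as the reaction energy of the methoxycarbonyl member, -54.6 kcal/mol as that of the phenyl member; the phenyl member's reaction energy is the lower of the two, by 4.5 kcal/mol.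

The phenyl member's reaction energy less the methoxycarbonyl member's equals the energy of an exchange on paper, in which the phenyl member's reaction runs forwards and the methoxycarbonyl member's backwards.

Between the gas phase and the conductor-like model of acetonitrile the shifts in reaction energy are -1.1 kcal/mol for the methoxycarbonyl member, -1.6 kcal/mol for the phenyl member; the difference was -4.0 kcal/mol and becomes -4.5 kcal/mol: a change of 0.5 kcal/mol.

For this class the count runs over 329 pairs, which draw on 315 reactions: by size, reaction energies shift by 1.0 kcal/mol in the median and differences change by 0.6 kcal/mol; eight in ten differences change by no more than 1.6 kcal/mol; a lower member is named in the gas phase in 261 pairs; in the conductor-like model of acetonitrile that member stays lower in 227, gives way in none, and the call is too close in 34; that count includes this pair.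

For a pair of the class that was not counted, the difference in the gas phase serves as the estimate in the conductor-like model of acetonitrile, to within 1.6 kcal/mol eight times out of ten; the ranking is kept in 227 of 261 ranked pairs; single reaction energies are shifted more, but less than twice as much: 1.0 kcal/mol against 0.6 kcal/mol in the median; whether the continuum model is right in itself, these counts do not say.

Held against that rule, this pair's difference changes by 0.5 kcal/mol, within the rule's 1.6 kcal/mol; and the phenyl member keeps the lower reaction energy from the gas phase to the conductor-like model of acetonitrile.

How often such an estimate holds was counted on some computed cases of the class; for further cases it may hold less often.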